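Student: How high is the barrier for `CC(C)/[CH:4]=[S+:9]/[O-:8].C[C:7]#[C:6]c1ccccn1>>CC(C)[C@H:4]1[S:9][O:8][C:7](C)=[C:6]1c1ccccn1`, and what does its transition state look like?

Tutor: The forecaster thought that C4 and O8 would be the two ends closing onto the alkyne, with S9 as the central atom of the new ring. As drawn, from left to right, this step is a 1,3-dipolar cycloaddition of a sulfine (a thiocarbonyl oxide) to an alkyne. Partner A is `CC(C)/[CH:4]=[S+:9]/[O-:8]`, which bears C4, O8 and S9, and partner B is `C[C:7]#[C:6]c1ccccn1`, which bears C6 and C7. Let us read the drawing carefully before going on. Two bonds form, C4-C6 and O8-C7. In the product the ring runs from C4 to S9, O8, C7 and C6, and back to C4. C4 bears the isopropyl group, C6 the pyridine ring and C7 a methyl group.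

Now follow the forecaster from those structures to its guesses. The forecaster reasoned that both new bonds would form in a single transition state. It thought that the step should be clearly downhill, since two pi bonds would be traded for two sigma bonds. The forecaster expected C4-C6 to be the shorter of the forming bonds at the transition state. It reasoned that the sulfine carbon would be the more reactive end of the dipole. The pyridine ring on C6 should stabilise developing charge or radical character at that carbon. The oxygen end should be a poorer partner, and the forecaster expected O8-C7 to be the longer bond. It concluded that the transition state would be central, with the carbon-carbon bond developed enough to earn that word. The forecaster judged the sulfine a modest dipole and the alkyne only mildly activated. It expected from this a barrier somewhat above those of the most reactive dipoles.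

Now to the calculation, and to the geometry before any energy. The finished ring has C4-C6 measuring 1.52 Å at the product end of the path and O8-C7 measuring 1.36 Å. The saddle point between the two ends of the path has a single imaginary frequency of 400i cm-1. The optimised structure there has C4-C6 measuring 2.29 Å at the transition state. The forecast of 2.15 Å for C4-C6 came out 0.14 Å too short, which counts as a hit. Turn to the carbon-oxygen bond, where the calculation shows O8-C7 measuring 2.08 Å. The forecast of 2.40 Å for O8-C7 came out 0.32 Å too long. The guess that C4-C6 would be the shorter forming bond does not hold: O8-C7 is the shorter. Both bonds take part in the motion over the saddle point: C4-C6 makes up 46% of the stretching of the two forming bonds in the imaginary mode, and O8-C7 makes up 54% of the stretching of the two forming bonds in the imaginary mode. Along the path the bonds change in one stage.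

Lengths leave open the question of bonding, so let us ask how far the two forming bonds have come at that point. Bond orders are Wiberg bond orders in the IAO basis and charges are IAO charges, at B3LYP-D3(BJ)/def2-SVP. The saddle point has a bond order of 0.30 for C4-C6 at the transition state and a bond order of 0.32 for O8-C7. On average the two forming bonds stand at 30% of their change in bond order. The blind forecast that the transition state would be central does not hold: the transition state is early.

Now the energies. What follows is electronic energy at ωB97M-V/def2-TZVP on geometries from B3LYP-D3(BJ)/def2-SVP in the gas phase wherever nothing else is named, with each barrier counted from the separated molecules. Across the whole step the calculation finds a reaction energy of -55.3 kcal/mol in electronic energy between the separate, relaxed molecules of the two sides at ωB97M-V/def2-TZVP//B3LYP-D3(BJ)/def2-SVP in the gas phase. Which pair of frontier orbitals lies closer in energy? The gap from the HOMO of partner A to the LUMO of partner B at B3LYP-D3(BJ)/def2-SVP, 5.4 eV, is larger than the gap from the HOMO of partner B to the LUMO of partner A at B3LYP-D3(BJ)/def2-SVP, 4.6 eV. What does it cost to bring the partners to the saddle point, and what comes back from their interaction? The 11.6 kcal/mol of electronic energy to distort partner A, the 12.6 kcal/mol of electronic energy to distort partner B and the electronic interaction energy of -16.6 kcal/mol between them add up to the barrier of 7.6 kcal/mol in electronic energy above the separated molecules at B3LYP-D3(BJ)/def2-SVP in the gas phase. Does the height depend on the method? With the saddle point and the minima on both sides kept as optimised at B3LYP-D3(BJ)/def2-SVP, the barrier in electronic energy above the separated molecules in the gas phase comes to 7.6 kcal/mol at B3LYP-D3(BJ)/def2-SVP, 18.9 kcal/mol at B3LYP/6-31G(d), 13.3 kcal/mol at M06-2X/6-311+G(d,p), 15.4 kcal/mol at PBE0-D3(BJ)/def2-TZVP and 18.4 kcal/mol at ωB97M-V/def2-TZVP. The blind forecast of 19.0 kcal/mol for the barrier in electronic energy above the separated molecules at ωB97M-V/def2-TZVP//B3LYP-D3(BJ)/def2-SVP in the gas phase came out 0.6 kcal/mol too high, which counts as a hit.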